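`COC(=O)c1ccc([CH2:6][C:8][O:5]C)cc1`

A methoxy group sits on C8 and a benzene ring on the neighbouring C6 in the step as drawn: `COC(=O)c1ccc([CH2:6][C:8][O:5]C)cc1>>COC(=O)c1ccc(/[CH:6]=[CH:8]/[O:5]C)cc1`. As drawn, from left to right, this step is a 1,2-shift of hydrogen in a singlet carbene. On the left stands `C[O:5][C:8][CH2:6]c1ccc(C(=O)OC)cc1`. Its C8 is the carbene carbon: it has two bonds, one to O5 of the methoxy group and one to C6, and it bears no hydrogen. C6 is a methylene carbon with two hydrogens, one of them named H6, and it links C8 to the ring. The ring carries a methyl ester group at the position para to C6. On the right stands `C[O:5]/[CH:8]=[CH:6]/c1ccc(C(=O)OC)cc1`, an enol ether. In this molecule C8 has three neighbours, O5, C6 and the former H6, and C6 has three as well: the ring, C8 and its remaining hydrogen. H6 passes from C6 to C8: the H6-C8 bond forms and the H6-C6 bond breaks. C6-C8, a single bond on the left, rises to a double bond on the right. The methoxy group and the ring stand trans across that double bond. Neither structure carries a formal charge. Both levels are run on one set of geometries, from B3LYP-D3(BJ)/def2-SVP; all energies are electronic energies in the gas phase; a reaction energy is the difference between the reactant and the product, each at its lowest located minimum. For this step the calculation gives a reaction energy of -56.0 kcal/mol at B3LYP-D3(BJ)/def2-SVP and of -50.2 kcal/mol at ωB97M-V/def2-TZVP: the reaction energy shifts by +5.8 kcal/mol. In this class, with 117 steps counted, the shift has a median of +3.7 kcal/mol, eight of ten from +2.6 kcal/mol to +5.4 kcal/mol; this step, one of those counted, lies over that span. As to a further step of the class, its reaction energy at B3LYP-D3(BJ)/def2-SVP plus 3.7 kcal/mol stands for the one at ωB97M-V/def2-TZVP, give or take 1.7 kcal/mol, as far as that span reaches from the median; what the margin covers is the shift's spread among the counted steps, not the error of either level. This step by the rule: -56.0 kcal/mol plus 3.7 kcal/mol comes to -52.3 kcal/mol, against -50.2 kcal/mol at ωB97M-V/def2-TZVP; the difference, 2.1 kcal/mol, is outside the margin.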